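Let us put the whole step on the board: `c1cc([CH:5]=[CH2:3])cs1.Clc1ccc([C:10](=[O:9])[O:7][OH:1])cc1>>c1cc([C@@H:5]2[CH2:3][O:1]2)cs1.Clc1ccc([C:10]([OH:9])=[O:7])cc1`. C5 carries a thiophene ring, joined through a ring carbon that is not bonded to sulfur, and C3 is the methylene end of the same double bond. In the other molecule, O1 carries H1 and is joined to O7. O7 sits on C10, and C10 also bears the carbonyl oxygen O9 and a benzene ring with a chlorine atom para to C10.

As drawn, from left to right, this step is an epoxidation of an alkene by a peracid (the Prilezhaev reaction).

Reading the two sides against each other, we see that C3-O1 and C5-O1 form, O1-O7 breaks, O1-H1 breaks and H1-O9 forms. C3-C5 drops to a single bond, O7-C10 rises to a double bond and C10-O9 drops to a single bond. The right side therefore holds a three-membered ring with one oxygen in it, beside a carboxylic acid.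

The forecaster reasoned that O1 would attack the double bond as an electrophile. It argued that an electron-rich alkene should have the easier climb. The forecaster judged that the thiophene ring should activate this alkene, and that the chlorine should make O1 more electrophilic. The forecaster concluded that both effects should bring the barrier down. For the overall energy, the forecaster pictured a trade: a weak oxygen-oxygen bond and a carbon-carbon pi bond would go, and two strong carbon-oxygen bonds would come.

Now we can ask how high the step stands. For all that comes next, unless the sentence names something else, read every energy as electronic energy at ωB97M-V/def2-TZVP on geometries from B3LYP-D3(BJ)/def2-SVP in the gas phase and every barrier as measured from the separated molecules. The calculation gives a barrier that comes to 22.3 kcal/mol above the separated molecules, in electronic energy at ωB97M-V/def2-TZVP//B3LYP-D3(BJ)/def2-SVP in the gas phase. The blind forecast of 13.0 kcal/mol for the barrier in electronic energy above the separated molecules at ωB97M-V/def2-TZVP//B3LYP-D3(BJ)/def2-SVP in the gas phase proved 9.3 kcal/mol too low.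

Next we move our zero to the minimum where the two partners already sit together. The same saddle point now shows a barrier that comes to 29.8 kcal/mol above the complex of the two partners, in electronic energy at ωB97M-V/def2-TZVP//B3LYP-D3(BJ)/def2-SVP in the gas phase. Counted from the complex of the two partners the barrier in electronic energy at B3LYP-D3(BJ)/def2-SVP in the gas phase is 10.7 kcal/mol higher than counted from the separated molecules. One caution: in a basis of this size each partner borrows the other's basis functions once the two are close, which lowers the complex and the transition state by a few kcal/mol against the separated molecules (basis-set superposition).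

Let us keep every geometry as it stands and change only the way we compute the energy. Side by side, with the saddle point and the minima on both sides kept as optimised at B3LYP-D3(BJ)/def2-SVP, the barrier in electronic energy above the separated molecules in the gas phase comes to 10.6 kcal/mol at B3LYP-D3(BJ)/def2-SVP, 8.3 kcal/mol at B3LYP-D3(BJ)/6-31G(d), 11.4 kcal/mol at B3LYP-D3(BJ)/def2-TZVP and 22.3 kcal/mol at ωB97M-V/def2-TZVP.

We can also set two of these values against the level that made the geometries. Going from B3LYP-D3(BJ)/def2-SVP to B3LYP-D3(BJ)/6-31G(d)//B3LYP-D3(BJ)/def2-SVP, in electronic energy in the gas phase, lowers the barrier, counted from the separated molecules, by 2.3 kcal/mol. The other basis set comes next on the board. Going from B3LYP-D3(BJ)/def2-SVP to B3LYP-D3(BJ)/def2-TZVP//B3LYP-D3(BJ)/def2-SVP, in electronic energy in the gas phase, moves the barrier, counted from the separated molecules, by 0.8 kcal/mol: the two values count as about the same.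

That leaves the question of where the step leads. The path ends with a -52.5 kcal/mol reaction energy between the minima at the two ends of the path, in electronic energy at ωB97M-V/def2-TZVP//B3LYP-D3(BJ)/def2-SVP in the gas phase. We also have a -51.4 kcal/mol reaction energy between the minima at the two ends of the path, in electronic energy at B3LYP-D3(BJ)/def2-SVP in the gas phase. The two sides show a -48.6 kcal/mol reaction energy between the separate, relaxed molecules of the two sides, in electronic energy at ωB97M-V/def2-TZVP//B3LYP-D3(BJ)/def2-SVP in the gas phase. The blind forecast of -46.0 kcal/mol for the reaction energy in electronic energy between the separate, relaxed molecules of the two sides at ωB97M-V/def2-TZVP//B3LYP-D3(BJ)/def2-SVP in the gas phase proved 2.6 kcal/mol too high.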